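`C[C:2](=[CH2:1])[C:3](F)=[CH2:9].C1COC([CH:8]=[O:5])O1`

What happens to the barrier when the group on C8 of the aldehyde is changed, and what else changes along with it?

The position that varies is the group on C8, the carbonyl carbon of the aldehyde, and four groups are tried there: 1,3-dioxolan-2-yl, difluoromethyl, dimethoxymethyl and acetoxymethyl. Let us draw one member in full, the 1,3-dioxolan-2-yl member, and read it from left to right: `C[C:2](=[CH2:1])[C:3](F)=[CH2:9].C1COC([CH:8]=[O:5])O1>>C[C:2]1=[C:3](F)[CH2:9][C@H:8](C2OCCO2)[O:5][CH2:1]1`.

The partner on the left is the diene `[CH2:1]=[C:2](C)[C:3](=[CH2:9])F`, and all four members use it. It is a chain of four carbons, C1, C2, C3 and C9, with double bonds C1 to C2 and C3 to C9, a methyl group on C2 and a fluorine on C3. The other partner is the aldehyde `[O:5]=[CH:8]C1OCCO1`, in which C8 is double-bonded to O5 and carries the group that varies.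

Now walk through the atoms. Two bonds form, C9-C8 and C1-O5, and the four diene carbons with C8 and O5 close a ring of six atoms. No atom leaves either partner. C2-C1 drops to a single bond, and so does C9-C3. C3-C2 gains double-bond character. C8-O5 drops to a single bond. Every member does this. Note which atom goes where: O5 ends up on C1, next to the carbon with the methyl group, and C8 ends up on C9, next to the carbon with the fluorine. The product is `C[C:2]1=[C:3](F)[CH2:9][C@H:8](C2OCCO2)[O:5][CH2:1]1`, with the ring double bond between C2 and C3. In it C8 has four different neighbours: a hydrogen, the group, O5 and C9.

What differs, then? Only the group on C8, and that group is bonded directly to one of the atoms that takes up a new bond. The other three aldehydes are `[O:5]=[CH:8]C(F)F` for difluoromethyl, `COC([CH:8]=[O:5])OC` for dimethoxymethyl and `CC(=O)OC[CH:8]=[O:5]` for acetoxymethyl. Look at the carbon bonded to C8 in each. In the difluoromethyl member it carries two fluorines and a hydrogen. In the dimethoxymethyl member it carries a hydrogen and two oxygens, each with a methyl group. In the 1,3-dioxolan-2-yl member it also carries a hydrogen and two oxygens, but a two-carbon bridge ties those oxygens to each other, and the group is a ring of five atoms. In the acetoxymethyl member that carbon is a methylene with one oxygen, and the oxygen bears an acetyl group. The members sort into three kinds as drawn: two oxygens on that carbon, two fluorines on it, or one oxygen and two hydrogens on it.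

That leaves three questions. How high is the climb for each member? How far have the two new bonds come at the transition state, and where does the charge sit there? And what does the reaction energy do from member to member?

We need a convention for the energies: unless something else is named, barriers are counted from the separated molecules and given in electronic energy, in the gas phase, at ωB97M-V/def2-TZVP//B3LYP-D3(BJ)/def2-SVP. Against the one diene, the four aldehydes stand in rising order of the barrier in electronic energy above the separated molecules at ωB97M-V/def2-TZVP//B3LYP-D3(BJ)/def2-SVP in the gas phase: the 1,3-dioxolan-2-yl member, 18.0 kcal/mol, and the difluoromethyl member, 19.0 kcal/mol, about the same; the dimethoxymethyl member, 20.9 kcal/mol; the acetoxymethyl member, 23.0 kcal/mol. The four stretch across a range of 5.0 kcal/mol between the lowest and the highest value of the barrier in electronic energy above the separated molecules at ωB97M-V/def2-TZVP//B3LYP-D3(BJ)/def2-SVP in the gas phase in the series.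

Now look at the saddle point itself, and ask which of the two new bonds has come further in each member. Charges are IAO charges and bond orders are Wiberg bond orders in the IAO basis, at B3LYP-D3(BJ)/def2-SVP. Begin with the group that has the ring: C9-C8 has made 52% of its change in bond order at the transition state of the 1,3-dioxolan-2-yl member, and C1-O5 has made 27% of its change in bond order. The transition state of the 1,3-dioxolan-2-yl member is early. Next, C9-C8 has made 49% of its change in bond order at the transition state of the difluoromethyl member, and C1-O5 has made 29% of its change in bond order. The transition state of the difluoromethyl member is early. Turning to the two open oxygen groups, C9-C8 has made 50% of its change in bond order at the transition state of the dimethoxymethyl member, and C1-O5 has made 31% of its change in bond order. The transition state of the dimethoxymethyl member is central. Then C9-C8 has made 51% of its change in bond order at the transition state of the acetoxymethyl member, and C1-O5 has made 33% of its change in bond order. The transition state of the acetoxymethyl member is central.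

Where does the charge sit at that point? Start with C8, the carbon that bears the group. The calculation has C8 with a charge of 0.14 e at the transition state of the 1,3-dioxolan-2-yl member and C8 with a charge of 0.14 e at the transition state of the difluoromethyl member. Beside these stand C8 with a charge of 0.15 e at the transition state of the dimethoxymethyl member and C8 with a charge of 0.17 e at the transition state of the acetoxymethyl member. For O5, its partner in the carbonyl, the charges stand in rising order of the charge on O5 at the transition state: the 1,3-dioxolan-2-yl member, -0.50 e; the acetoxymethyl member, -0.47 e, and the difluoromethyl member, -0.46 e, and the dimethoxymethyl member, -0.46 e, about the same. The two diene ends can be read in the same way. One member has C9 with a charge of -0.33 e at the transition state of the 1,3-dioxolan-2-yl member and C1 with a charge of -0.15 e, and another has C9 with a charge of -0.32 e at the transition state of the difluoromethyl member and C1 with a charge of -0.14 e.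

Now the whole step, from the separate diene and aldehyde to the ring product. Side by side, the members stand in rising order of the reaction energy in electronic energy between the separate, relaxed molecules of the two sides at ωB97M-V/def2-TZVP//B3LYP-D3(BJ)/def2-SVP in the gas phase: the difluoromethyl member, -34.1 kcal/mol; the 1,3-dioxolan-2-yl member, -32.9 kcal/mol; the dimethoxymethyl member, -31.7 kcal/mol; the acetoxymethyl member, -27.7 kcal/mol. Does the reaction energy go along with the barrier here? Among the four members, in every pair that differs in both, the lower barrier in electronic energy above the separated molecules at ωB97M-V/def2-TZVP//B3LYP-D3(BJ)/def2-SVP in the gas phase goes with the lower reaction energy between the separate, relaxed molecules of the two sides.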